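`CC[C:5]([CH:6]=[CH2:7])=[CH2:3].O=C[C:8](Br)=[CH2:4]`

The ring of six atoms in which the bonds change runs C3, C5, C6, C7, C4, C8 and back to C3; four of these atoms come from one molecule and two from the other. The whole step is written `CC[C:5]([CH:6]=[CH2:7])=[CH2:3].O=C[C:8](Br)=[CH2:4]>>CC[C:5]1=[CH:6][CH2:7][CH2:4][C@:8](Br)(C=O)[CH2:3]1`.

The four-carbon part is the diene `CC[C:5]([CH:6]=[CH2:7])=[CH2:3]`, an open chain running C3, C5, C6, C7, with one double bond between C3 and C5 and another between C6 and C7. Its two ends, C3 and C7, are methylene carbons. The inner carbon C5 carries an ethyl group, and the inner carbon C6 carries one hydrogen. The other molecule, `O=C[C:8](Br)=[CH2:4]`, is an aldehyde built on a two-carbon alkene. Its C4 is a methylene end with no substituent, and its C8 carries both a bromine atom and the formyl group.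

Two bonds form in this step. C7-C4 forms between two methylene ends, and C3-C8 forms between the remaining end of the diene and the carbon that holds bromine and formyl. In the same step, C6-C5 rises to a double bond, C7-C6 drops to a single bond, C5-C3 drops to a single bond, and C4-C8 drops to a single bond. The ethyl group, the bromine atom and the formyl group stay attached where they are. The transition state is endo, with the diene s-cis.

The product `CC[C:5]1=[CH:6][CH2:7][CH2:4][C@:8](Br)(C=O)[CH2:3]1` is a six-membered carbon ring with one double bond, between C5 and C6. The ethyl group now sits on the ring alkene carbon C5, and C6 retains its hydrogen. C7 and C4 are neighbouring ring methylenes, and the methylene C3 stands between C5 and C8. C8 is a ring carbon bearing bromine and formyl, with its configuration drawn.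

As drawn, this reaction is a Diels-Alder reaction; a card of that class is counted over 43 such reactions that we have computed ourselves, each with a path that joins its two ends; all of them are computed here along the path that puts the dienophile's carbonyl, cyano or nitro group endo (under the diene, towards its two inner carbons) and places the carbon that bears it 1,3 to the diene's substituted carbon on the new ring, and pair a 2-substituted open-chain diene with a 1,1-disubstituted alkene. Energies are electronic energies at ωB97M-V/def2-TZVP//B3LYP-D3(BJ)/def2-SVP in the gas phase; a barrier counts from the separated molecules. The card's barriers have a median of 16.9 kcal/mol; eight of ten lie between 14.4 kcal/mol and 19.2 kcal/mol. How far such an estimate carries, the members show: left out in turn and given the median of the others, they are missed by 1.6 kcal/mol on the mean; for 63% of them the estimate lies within two kcal/mol. Left out in its turn, this reaction is given 17.0 kcal/mol. The barrier from the calculation itself is 14.4 kcal/mol. Against the card's middle eight tenths this barrier lies at the span's lower edge. The estimate missed by 2.6 kcal/mol, too high; that is larger than the card's mean error of 1.6 kcal/mol. At the saddle point, for C7-C4 the card's middle eight tenths run from 1.98 Å to 2.11 Å, the card's estimate is 2.04 Å, the calculated length 2.00 Å; for C3-C8 the card's middle eight tenths run from 2.44 Å to 2.68 Å, the card's estimate is 2.54 Å, the calculated length 2.67 Å. The saddle point is early, judged by how far the bond changes have come.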